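A: Start with the left side, `C[C:4](=O)[O:7]/[CH:9]=[N:3]/C(F)F`. C4 carries a methyl group and a carbonyl oxygen, and O7 ties it to C9. C9 bears one hydrogen and a double bond to N3, and N3 carries the difluoromethyl group.

B: So N3 and C4 sit at the two ends of a chain, with O7 and C9 between them. What does the right side hold?

A: The right side is `C[C:4](=O)[N:3](C(F)F)[CH:9]=[O:7]`. N3 now bears C4, C9 and the difluoromethyl group. C9 has a double bond to O7, and the methyl group and carbonyl oxygen stay on C4.

B: Then N3-C4 forms and O7-C4 breaks. C9-O7 rises to a double bond, and C9-N3 drops to a single bond.

A: The step drawn here, read from left to right, is a Mumm rearrangement.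

B: Two things stay open. How high is the saddle point between these two structures? And does that height stay put when the method changes?

A: One convention comes in here: barriers are counted from the reactant at its lowest located minimum; unless something else is named they are given in electronic energy, in the gas phase, at ωB97M-V/def2-TZVP//B3LYP-D3(BJ)/def2-SVP. For this step the calculation finds a barrier in electronic energy above the reactant at its lowest located minimum at ωB97M-V/def2-TZVP//B3LYP-D3(BJ)/def2-SVP in the gas phase that comes to 25.8 kcal/mol.

B: Keep the structures and change the method: what then?

A: Keeping the structures of the saddle point and of the minima on both sides as B3LYP-D3(BJ)/def2-SVP gave them, the barrier in electronic energy above the reactant at its lowest located minimum in the gas phase is 23.7 kcal/mol at B3LYP-D3(BJ)/def2-SVP, 24.3 kcal/mol at PBE0-D3(BJ)/def2-SVP, 24.1 kcal/mol at PBE0-D3(BJ)/def2-TZVP and 25.8 kcal/mol at ωB97M-V/def2-TZVP.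

B: Set against the level that supplied the geometries, what moves?

A: For the first pair, going from B3LYP-D3(BJ)/def2-SVP to PBE0-D3(BJ)/def2-SVP//B3LYP-D3(BJ)/def2-SVP, in electronic energy in the gas phase, moves the barrier, counted from the reactant at its lowest located minimum, by 0.6 kcal/mol, which counts as about the same. For the second pair, going from B3LYP-D3(BJ)/def2-SVP to PBE0-D3(BJ)/def2-TZVP//B3LYP-D3(BJ)/def2-SVP, in electronic energy in the gas phase, moves the barrier, counted from the reactant at its lowest located minimum, by 0.4 kcal/mol, which counts as about the same.

B: Where does the step lead? Does the product lie beneath the reactant, and by how much?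

A: The step has a reaction energy of -17.5 kcal/mol in electronic energy between the minima at the two ends of the path at B3LYP-D3(BJ)/def2-SVP in the gas phase. It also has a reaction energy of -14.6 kcal/mol in electronic energy between the minima at the two ends of the path at ωB97M-V/def2-TZVP//B3LYP-D3(BJ)/def2-SVP in the gas phase.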